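On seeing the two structures, the forecaster pictured a three-atom unit adding across a double bond to close a five-membered ring. What can be read off the drawings before any guess is made? Partner A is `[CH2-:2]/[N+:1](C)=[CH:4]\C#N`, which bears N1, C2 and C4, and partner B is `[CH2:8]=[CH:3]C`, which bears C3 and C8. In partner A the charged nitrogen N1 stands between the methylene carbon C2 and the carbon C4, and C4 bears the cyano group. In partner B the carbon C3 bears a methyl group and C8 is a plain methylene end. C4-C8 forms and C2-C3 forms, and the product `C[C@@H]1C[C@H](C#N)N(C)C1` is a ring of one nitrogen and four carbons.

How high would the climb be? The forecaster reasoned that the cyano group would make the ylide only mildly activated, and that the alkene would be essentially unactivated. It reasoned that the pairing would be polarised in neither direction, so the barrier should lie above that of an electron-poor alkene. The forecaster thought that bringing two molecules into one would add an entropy cost on top of the electronic part.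

How long would each new bond be at the saddle point? The forecaster argued that C8 would be the open, unsubstituted end and that the charge at C4 would be spread onto the cyano group, so C4-C8 should be the shorter of the two. It reasoned that the methyl group on C3 would get in the way, so C2-C3 should stay the longer one.

Where on the path would the saddle point sit? The forecaster assumed an electronic barrier of little height and pictured a ring still open, so the transition state should be early.

Now the calculation, one question at a time. What kind of stationary point is it? The optimised exo structure has a single imaginary frequency of 362i cm-1, and the path runs in one stage. What separates C4 from C8 there? The geometry shows C4-C8 measuring 2.48 Å at the transition state; the forecast of 2.20 Å for C4-C8 was 0.28 Å too short. And the other pair of carbons? The same structure has C2-C3 measuring 2.31 Å. For this distance, the forecast of 2.38 Å for C2-C3 was 0.07 Å too long, which counts as a hit. The guess that C4-C8 would be the shorter of the two does not hold: C2-C3 is the shorter at the saddle point. At the end of the path the ring has C4-C8 measuring 1.56 Å at the product end of the path and C2-C3 measuring 1.56 Å.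

Distances alone say nothing about how much bonding is present, and a measure has to be fixed: by bond order is meant the Wiberg bond order in the IAO basis, by charge the IAO charge, at B3LYP-D3(BJ)/def2-SVP. On that measure C4-C8 has made 25% of its change in bond order at the transition state, and C2-C3 has made 31% of its change in bond order. The alkene bond of partner B appears as C8-C3 with a bond order of 1.62. What of the two new bonds as a pair? On average the two forming bonds stand at 28% of their change in bond order. On the position of the saddle point, the blind forecast that the transition state would be early holds: the saddle point is early.

What remains is the height, and a height needs a convention: what follows is free energy (harmonic, 1 atm) at ωB97M-V/def2-TZVP on geometries from B3LYP-D3(BJ)/def2-SVP in the gas phase wherever nothing else is named, with each barrier counted from the separated molecules. What does reaching the saddle-point shape cost each molecule? Bending the ylide takes 9.7 kcal/mol of electronic energy to distort partner A into its transition-state shape at B3LYP-D3(BJ)/def2-SVP in the gas phase. The alkene needs 6.1 kcal/mol of electronic energy to distort partner B into its transition-state shape at B3LYP-D3(BJ)/def2-SVP in the gas phase. Against these stands an electronic interaction energy of -15.1 kcal/mol between the two distorted partners at the transition state at B3LYP-D3(BJ)/def2-SVP in the gas phase. The electronic climb comes out as a barrier of 0.6 kcal/mol in electronic energy above the separated molecules at B3LYP-D3(BJ)/def2-SVP in the gas phase. The whole step ends with a reaction energy of -44.3 kcal/mol in free energy (harmonic, 1 atm) between the separate, relaxed molecules of the two sides at ωB97M-V/def2-TZVP//B3LYP-D3(BJ)/def2-SVP in the gas phase. The quantity that was asked for is the free energy of activation, and the calculation finds a barrier of 18.7 kcal/mol in free energy (harmonic, 1 atm) above the separated molecules at ωB97M-V/def2-TZVP//B3LYP-D3(BJ)/def2-SVP in the gas phase. The blind forecast of 24.0 kcal/mol for the barrier in free energy (harmonic, 1 atm) above the separated molecules at ωB97M-V/def2-TZVP//B3LYP-D3(BJ)/def2-SVP in the gas phase was 5.3 kcal/mol too high.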